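What happens, bond by bond, in this reaction: `C[C@]1(CO)C[C@H:9]2[CH:2]=[CH:3][C@@H:7]1[C:1](=O)[O:6]2>>O=[C:1]=[O:6].C[C@]1(CO)C[CH:9]=[CH:2][CH:3]=[CH:7]1`?

Let us take it slowly and start with the drawing. The molecule has a six-membered carbon ring. C7 carries the carbonyl carbon C1 and is also bonded to a quaternary carbon, which bears a methyl group and a hydroxymethyl group. C9 carries the oxygen O6 and is bonded to a methylene group. C1 is bonded to O6 and holds a carbonyl oxygen, so C1 and O6 form a lactone bridge from C7 to C9. C2 and C3 share a double bond, and they link C9 to C7.

As drawn, from left to right, this step is a retro-Diels-Alder loss of carbon dioxide from the bicyclic adduct of a 2-pyrone and an alkene.

Two bonds break as drawn: C7-C1 and C9-O6. C3-C2 drops to a single bond. C7-C3 and C2-C9 each rise to a double bond, and O6-C1 rises to a double bond.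

From these structures one would expect the two breaking bonds to behave differently. The forecaster reasoned that C9-O6 would be the weaker bond and that O6 could take on negative charge as it stretched. The forecaster argued that positive charge at C9 would spread over the allylic unit of C2 and C3. It thought that C7-C1 would have no such help, which is mistaken as far as the allylic unit goes, since C7 is allylic too. The forecaster concluded that C9-O6 would run ahead of C7-C1. Both bonds should still be partly intact at the saddle point, and the new diene conjugation should be incomplete there. The forecaster inferred that the transition state would lie midway between the two ends. One continuous stage through one saddle point was expected, with no hidden intermediate. The forecaster reasoned that loss of carbon dioxide would be favourable but that the driving force would be moderate. It inferred the height of the barrier from that.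

Now follow the calculated path and keep your eye on the two breaking bonds. The setting, unless another is named: electronic energy, B3LYP-D3(BJ)/def2-SVP, the gas phase, with a barrier measured from the minimum at the reactant end of the path. By bond order is meant the Wiberg bond order in the IAO basis.

Begin with C7-C1 and C9-O6: 2% into the stretch of the path in which the bonds change, the electronic energy at B3LYP-D3(BJ)/def2-SVP in the gas phase stands at 7.0 kcal/mol above the minimum at the reactant end of the path; C7-C1 is 1.53 Å long (bond order 0.92), C9-O6 is 1.63 Å long (0.81).

Where does the transition state lie? The transition state comes at 51% of the stretch of the path in which the bonds change. The blind forecast that the transition state would be central holds: judged by how far the bond changes have come at the transition state, 54% on average (under 40% early, over 60% late), the transition state is central; the per cent of the stretch says where it lies on the way, which is another measure.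

And do C9-O6 and C7-C1 change together or one after the other? The blind forecast that C9-O6 would change before C7-C1 along the path holds: along the path C9-O6 changes before C7-C1. C9-O6 reaches half of its change at 38% of the stretch of the path in which the bonds change, and C7-C1 reaches half of its change at 59% of that stretch.

How many stages does the path have? The blind forecast that the path would run in one stage holds: the path has a single stage.

How high is the barrier? The calculation yields a 36.9 kcal/mol barrier in electronic energy above the minimum at the reactant end of the path at ωB97M-V/def2-TZVP//B3LYP-D3(BJ)/def2-SVP in the gas phase. Beside it stands a 30.5 kcal/mol barrier in electronic energy above the minimum at the reactant end of the path at B3LYP-D3(BJ)/def2-SVP in the gas phase. The blind forecast of 31.0 kcal/mol for the barrier in electronic energy above the minimum at the reactant end of the path at B3LYP-D3(BJ)/def2-SVP in the gas phase lies 0.5 kcal/mol over the calculated value and counts as a hit.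

Now return to C7-C1 and C9-O6: 95% into the stretch of the path in which the bonds change, the electronic energy at B3LYP-D3(BJ)/def2-SVP in the gas phase stands at 11.7 kcal/mol above the minimum at the reactant end of the path; C7-C1 is 2.32 Å long (bond order 0.10), C9-O6 is 2.49 Å long (0.02). The path goes on beyond the point at 95% of that stretch: the energy there is still 19.6 kcal/mol above the minimum at the product end of the path. Last comes a reaction energy that comes to -7.9 kcal/mol in electronic energy between the minima at the two ends of the path at B3LYP-D3(BJ)/def2-SVP in the gas phase.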